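The drawing holds the whole question: `C1CC(OC(C2=C(C)NC(=C(C(OC3CCCCC3)=O)C2c2[c:4]([Cl:2])nc([nH]2)CC)C)=O)CCC1.CCC[NH2:1]>>C1CCCCC1OC(C1=C(C)NC(=C(C1c1[c:4]([NH2+:1]CCC)nc([nH]1)CC)C(=O)OC1CCCCC1)C)=O.[Cl-:2]`. C4 sits in a five-membered ring with two nitrogens and carries the chlorine Cl2. One neighbour of C4 is a ring nitrogen with no hydrogen on it. The other neighbour is a ring carbon that holds a six-membered nitrogen ring with two cyclohexyl ester groups and two methyl groups. An ethyl group sits on the ring carbon between the two nitrogens. The other partner is plain propylamine, whose nitrogen N1 carries two hydrogens and the propyl chain. Between the two sides of the drawing, C4-N1 forms and C4-Cl2 breaks. In the product, N1 bears a formal positive charge and the chlorine stands apart as chloride.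

The drawing shows an attack by a neutral amine on a heteroaryl carbon that bears chlorine.

A synthetic chemist wants one number for a step like this, yet one saddle point can be quoted as several. What is the barrier? Which kind of energy does the number belong to, and from which zero is it counted?

For the figures, gas-phase electronic energy is meant, counted from the separated molecules, except where stated. The source of structures and energies is a neural network potential, OrbMol v2. On that footing the step has a 35.0 kcal/mol barrier, in electronic energy, above the isolated molecules. One initial conformer stands behind the barrier.

What happens on going from bare electronic energy to the quantity a chemist usually reasons with? Free energy (low modes treated after Grimme, 1 atm and 298 K) instead of electronic energy lifts the barrier measured from the separated molecules by 14.5 kcal/mol. The step then shows a 49.5 kcal/mol barrier, in free energy, above the separate molecules. The treatment of low modes after Grimme gives each vibration an entropy between that of a harmonic oscillator and that of a free rotor, closer to the rotor the softer the vibration, while zero-point energy and enthalpy stay harmonic.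

Now the zero. The two molecules can be taken apart from each other, or as the pair they form. Counting from the partners' complex instead of the isolated molecules adds 9.6 kcal/mol to the electronic barrier. Seen that way, this step has a 44.6 kcal/mol barrier, in electronic energy, above the complex of the two partners. Its counterpart is a 45.5 kcal/mol barrier, in free energy, above the two partners' complex.

Where does the step lead? The step has a -15.9 kcal/mol reaction energy, in electronic energy, between the path's two minima, with the products together as an ion pair (from the complex, not from the separated molecules). The potential was fitted to ωB97M-V in def2-TZVPD. The energy of the saddle point was lowered by three tenths of a kcal/mol, to match DFT on like steps.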